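The forecaster could see the structures and the bonds that change, and it could see no number of the calculation. The reaction as drawn is `C(c1cnc(c(c1)Cl)[NH:3][CH:2]C)(Nc1scc(n1)-c1cccc(c1F)C(F)(F)F)=O.N#C[CH:9]=[CH2:8]>>C(=O)(c1cc(c(nc1)[NH:3][C@H:2]([CH2:8][CH:9]C#N)C)Cl)Nc1scc(-c2cccc(C(F)(F)F)c2F)n1`.

The substrate carries its radical at C2, which also bears a methyl group and N3. N3 is joined to a ring that holds a chlorine and an amide group. In the acrylonitrile, C8 is the terminal carbon of the double bond and C9 bears the cyano group. C2-C8 forms, and C8-C9 becomes a single bond.

The change drawn is an addition of a carbon radical to an alkene bearing an acceptor group.

How high should the barrier be? The forecaster reasoned that the lone pair on N3 would make the radical at C2 nucleophilic, and that the acrylonitrile would be electron-poor. A polar match of that kind should favour a low barrier. The forecaster thought that the chloropyridine ring would draw the lone pair away from N3. That should leave the radical less nucleophilic and, the forecaster mistakenly reasoned, more stabilised, though drawing the lone pair away in fact weakens the stabilisation that N3 gives. The methyl group on C2 should add further stabilisation. The forecaster reasoned that this stabilisation would fade as C2 pyramidalised, and that this would add to the barrier. The forecaster assumed that the large substrate would bind the acrylonitrile. Some of that binding should be lost at the transition state, which would add to the barrier as well.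

How long should the forming bond be? The forecaster argued that the step would trade a pi bond for a carbon-carbon sigma bond and release energy. It reasoned that the transition state should therefore have a long forming bond. The polar assistance should keep that bond long.

What does the calculation say of the new bond? The computation yields C2-C8 measuring 2.29 Å at the saddle. The guess of 2.29 Å for C2-C8 proved right to the printed digit. Beside that value stands C2-C8 at 1.55 Å at the product end of the path.

What of the bonds next to it? The alkene bond shows C8-C9 at 1.33 Å in the path's first minimum, C8-C9 at 1.36 Å at the saddle and C8-C9 at 1.49 Å in the path's last minimum. The neighbouring bond on the substrate side shows C2-N3 at 1.38 Å at the path's start, C2-N3 at 1.38 Å at the saddle and C2-N3 at 1.47 Å at the product end.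

Now the energies. Barriers start from the complex of the two partners, as gas-phase electronic energy. The neural network potential OrbMol v2 gave the energies and geometries. The step comes with a reaction energy that comes to -21.5 kcal/mol from one end of the path to the other.

How high is the saddle point? The computed structure gives a barrier that comes to 4.1 kcal/mol. The blind guess of 8.0 kcal/mol for the barrier proved 3.9 kcal/mol too high. The barrier is counted from one arrangement and conformer of the partners, and a lower one is not ruled out. The potential imitates ωB97M-V/def2-TZVPD.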